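`C[Si:7]Cl.C1CC1[SiH3:8]`

I start with what must be made and broken. Si7-Si8 has to form, Si7-H8 has to form, and Si8-H8 has to break, all in `C[Si:7]Cl.C1CC1[SiH3:8]>>C[Si@@H:7](Cl)[SiH2:8]C1CC1`. The step drawn here, read from left to right, is an insertion of a silylene into the Si-H bond of a hydrosilane. The silylene in this step bears a chlorine atom on its silicon.

I read the partners one at a time. The silylene is `C[Si:7]Cl`. Si7 carries a methyl group and that chlorine, and nothing else. The hydrosilane is `C1CC1[SiH3:8]`. It carries a three-membered carbon ring. Si8 is bonded to that ring and to three hydrogens, and H8 is one of those three. In the product `C[Si@@H:7](Cl)[SiH2:8]C1CC1`, Si7 holds four neighbours: the methyl carbon, the chlorine, Si8 and the former H8. Si8 keeps the ring and two hydrogens. So H8 has moved from one silicon to the other, and the two silicon atoms are joined. The four neighbours of Si7 all differ, so Si7 is a stereocentre as drawn. The one product holds every atom of both partners. I keep the labels in front of me from here on: Si7, Si8, H8.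

I fix my terms now. The setting, unless another is named: electronic energy, B3LYP-D3(BJ)/def2-SVP, the gas phase, with a barrier measured from the complex of the two partners. Charges are IAO charges and bond orders are Wiberg bond orders in the IAO basis. The path runs in one stage. Three things are open to me: where the transition state lies, how far the changing bonds have come there, and how high it stands.

I begin on the path with H8 and Si7, the pair that must bond. At 1% of the stretch of the path in which the bonds change, the electronic energy at B3LYP-D3(BJ)/def2-SVP in the gas phase is 0.7 kcal/mol above the complex of the two partners, with Si7-Si8 at 3.13 Å (bond order 0.12), Si7-H8 at 2.09 Å (0.16), Si8-H8 at 1.51 Å (0.78).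

Si8 is the atom that must give up H8 and take on Si7. I hold on to that.

Where does the transition state lie? The transition state lies at 65% of the stretch of the path in which the bonds change. How far have the three changing bonds come at that point? The three forming and breaking bonds have made 56% of their change in bond order at the transition state, on average: by that measure (under 40% early, over 60% late) it is central; where it lies on the way, in per cent of the stretch, is another measure. How high is the barrier I have to cross? The calculation gives a barrier that comes to 10.3 kcal/mol above the complex of the two partners, in electronic energy at B3LYP-D3(BJ)/def2-SVP in the gas phase. Beside it stands a barrier that comes to 8.8 kcal/mol above the complex of the two partners, in electronic energy at ωB97M-V/def2-TZVP//B3LYP-D3(BJ)/def2-SVP in the gas phase.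

Now I return to H8, this time with Si7 and Si8 both in view. At 65% of the stretch of the path in which the bonds change, the electronic energy at B3LYP-D3(BJ)/def2-SVP in the gas phase is 10.3 kcal/mol above the complex of the two partners, with Si7-Si8 at 2.44 Å (bond order 0.59), Si7-H8 at 1.71 Å (0.55), Si8-H8 at 1.71 Å (0.38). The path goes on beyond the point at 65% of that stretch: the energy there is still 48.8 kcal/mol above the minimum at the product end of the path. Next comes a -38.5 kcal/mol reaction energy between the minima at the two ends of the path, in electronic energy at B3LYP-D3(BJ)/def2-SVP in the gas phase.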